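Let us start with what the forecaster has on the board and what it lacks. It has the two drawn reactants, the drawn product, the list of bonds that change, and the note that the six reacting atoms close a boat-shaped ring. It has no energy, no length and no bond order from any calculation. To fix our names, partner A is `[CH2:4]=[CH:7][CH2:1][B:5]1OCCO1`, which bears C1, C4, B5 and C7, and partner B is `C[CH:6]=[O:8]`, which bears C6 and O8.

We read the drawing. In partner A the boron B5 sits in a five-membered ring with two oxygens and carries the allyl chain through C1. C7 is the middle carbon of that chain and C4 is its free end. In partner B the carbonyl carbon C6 bears a methyl group. On the way to `[CH2:1]=[CH:7][CH2:4][C@H:6](C)[O:8][B:5]1OCCO1` the bond C4-C6 forms and B5-O8 forms, while C1-B5 breaks.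

Now the forecaster's reasoning. It reasoned that boron bearing two alkoxy groups should be only a moderate Lewis acid, so the contact between boron and the carbonyl oxygen would be incomplete at the saddle point. The forecaster thought that this contact would nevertheless develop earliest and should already be fairly short. It reasoned that the allyl group would still be largely bound to boron while the carbon-carbon bond was only starting, so the bond from boron to carbon should be stretched only a little. The forecaster argued that a long carbon-carbon distance beside a partly made boron-oxygen bond would put the saddle point in the middle of the coordinate. For the energy, it reasoned that the small aldehyde would give an easy chair path, and that the boat should pay an extra penalty for eclipsed contacts.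

We turn to the optimised saddle point and begin with the boron-oxygen contact. There we find a B5-O8 distance of 1.51 Å at the transition state, on its way to a B5-O8 distance of 1.35 Å at the product end of the path. The blind forecast of 1.70 Å for B5-O8 at the transition state came out 0.19 Å too long.

Next we ask about the bond that lets the allyl group go. The path sets out from a C1-B5 distance of 1.58 Å at the reactant end of the path and reaches a C1-B5 distance of 1.79 Å at the transition state. For this length, the forecast of 1.70 Å for C1-B5 came out 0.09 Å too short, which counts as a hit.

The remaining distance closes the ring of six atoms, and the structure has a C4-C6 distance of 2.22 Å.

How far has each bond come? A word on definitions before we answer: bond orders are Wiberg bond orders in the IAO basis and charges are IAO charges, at B3LYP-D3(BJ)/def2-SVP. By that measure B5-O8 has covered 65% of the way to its product bond order at the transition state, while C4-C6 has covered 35% of the way to its product bond order. For the bond that opens, C1-B5 has covered 34% of the way to its product bond order, and on average the three forming and breaking bonds stand at 45% of their change in bond order. On where the saddle point lies along the coordinate, the blind forecast that the transition state would be central holds: this is a central transition state.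

What moves as the system crosses the top? The saddle point has a single imaginary frequency of 325i cm-1, and C4-C6 makes up 72% of the stretching of the three forming and breaking bonds in the imaginary mode.

The energies are left. Our convention for them: the level is ωB97M-V/def2-TZVP//B3LYP-D3(BJ)/def2-SVP in the gas phase and the energies are given in electronic energy, unless something else is named; a barrier is counted from the separated molecules. The whole step comes with a reaction energy of -41.6 kcal/mol in electronic energy between the separate, relaxed molecules of the two sides at ωB97M-V/def2-TZVP//B3LYP-D3(BJ)/def2-SVP in the gas phase. The geometry level by itself yields a barrier of 5.7 kcal/mol in electronic energy above the separated molecules at B3LYP-D3(BJ)/def2-SVP in the gas phase. With the refined energies the climb comes out as a barrier of 11.7 kcal/mol in electronic energy above the separated molecules at ωB97M-V/def2-TZVP//B3LYP-D3(BJ)/def2-SVP in the gas phase. Against that value, the blind forecast of 16.0 kcal/mol for the barrier in electronic energy above the separated molecules at ωB97M-V/def2-TZVP//B3LYP-D3(BJ)/def2-SVP in the gas phase came out 4.3 kcal/mol too high.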